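`CC[C:7](=[CH2:9])[C:8](=[OH+])/[CH:5]=[CH:2]/C(F)(F)F`

Let us start with what the drawing gives us at the board. C7 carries an ethyl group and stands in a double bond to C9, a methylene end. C7 is also joined to C8, whose oxygen carries a hydrogen and the formal positive charge. On its other side C8 is joined to C5, which stands in a double bond to C2, and C2 carries the trifluoromethyl group. Read along the carbons, that gives us a chain of five, C9, C7, C8, C5 and C2, with a carbon-carbon double bond at each end. We write the step out in full: `CC[C:7](=[CH2:9])[C:8](=[OH+])/[CH:5]=[CH:2]/C(F)(F)F>>CC[C+:7]1[CH2:9][C@@H:2](C(F)(F)F)[CH:5]=[C:8]1O`

The step drawn here, read from left to right, is a Nazarov cyclisation.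

When we speak of bonds and charges, charges are IAO charges and bond orders are Wiberg bond orders in the IAO basis. On the right-hand side we read a five-membered carbon ring with a hydroxy group on one of its atoms and the formal positive charge on another. C9-C2 forms. C9-C7 drops to a single bond, and so do C5-C2 and the bond from C8 to its oxygen, while C8-C5 rises to a double bond. C2 now holds a hydrogen, the trifluoromethyl group, C9 and C5. The formal positive charge stands on C7, next to C8 with its hydroxy group. All this is bookkeeping from the drawing; where the energy goes along the way is still open for us.

As we turn to energies, barriers are counted from the minimum at the reactant end of the path; unless something else is named they are given in electronic energy, in the gas phase, at B3LYP-D3(BJ)/def2-SVP. Let us keep our eyes on C9 and C2. For this pair, at 26% of the stretch of the path in which the bonds change the electronic energy at B3LYP-D3(BJ)/def2-SVP in the gas phase is 11.2 kcal/mol above the minimum at the reactant end of the path, with C9-C2 at 2.52 Å (bond order 0.15).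

Where does the transition state lie? The transition state comes at 52% of the stretch of the path in which the bonds change. How far has the bond change come there? Judged by how far the bond change has come at the transition state, 36% (under 40% early, over 60% late), the transition state is early; the per cent of the stretch says where it lies on the way, which is another measure. How high does it stand? The calculation finds a 14.3 kcal/mol barrier in electronic energy above the minimum at the reactant end of the path at B3LYP-D3(BJ)/def2-SVP in the gas phase. Right beside it stands a 15.4 kcal/mol barrier in electronic energy above the minimum at the reactant end of the path at ωB97M-V/def2-TZVP//B3LYP-D3(BJ)/def2-SVP in the gas phase. The path runs in one stage.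

And C9-C2 itself: where does its change reach the midpoint? C9-C2 is half changed at 61% of the stretch of the path in which the bonds change. Back at C9 and C2, at 73% of the stretch of the path in which the bonds change the electronic energy at B3LYP-D3(BJ)/def2-SVP in the gas phase is 8.7 kcal/mol above the minimum at the reactant end of the path, with C9-C2 at 1.92 Å (bond order 0.70).

At 73% of that stretch the path is not yet at its end: the energy there lies 25.2 kcal/mol above the minimum at the product end of the path. The step as drawn has a -16.5 kcal/mol reaction energy in electronic energy between the minima at the two ends of the path at B3LYP-D3(BJ)/def2-SVP in the gas phase.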